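Given `C[C:1](=O)[O:7]/[CH:3]=[N:8]/c1ccc(Cl)cc1>>C[C:1](=O)[N:8](c1ccc(Cl)cc1)[CH:3]=[O:7]`, how high is the barrier, and what does the transition state look like?

The forecaster's first thought on seeing these structures was that the acetyl group would pass from O7 to N8 in one concerted event. The step drawn here, read from left to right, is a Mumm rearrangement. Let us read the drawing slowly, the way anyone can. On the left, C1 is the carbonyl carbon of the acetyl group and is bonded to O7. O7 is bonded to C3, and C3 carries a double bond to N8, which bears the para-chlorophenyl ring. On the right, N8 carries the acetyl group, the aryl ring and a formyl group made of C3 and O7. So N8-C1 forms and O7-C1 breaks, while C3-O7 rises to a double bond and C3-N8 drops to a single bond.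

Now for what was expected from the drawing alone. The forecaster pictured a ring running through N8, C1, O7 and C3 at the transition state, with both changing bonds partly present. The forecaster reasoned that this ring would force poor overlap between the lone pair on N8 and the carbonyl at C1. It argued that the chlorine-bearing aryl ring would draw density from N8 and blunt its nucleophilicity. The forecaster inferred its figure for the barrier from these two handicaps. It expected the arrangement at C1 to be close to symmetric, with N8-C1 stretched beyond a full bond and O7-C1 already lengthened. The forecaster judged that the heavy bond reorganization would leave the transition state midway between the two ends.

With that reasoning laid out, we can turn to the calculation. We need the ground rules for energies at this point. Energies are given in electronic energy with zero-point energy at ωB97M-V/def2-TZVP//B3LYP-D3(BJ)/def2-SVP in the gas phase, unless something else is named, and a barrier is counted from the reactant at its lowest located minimum. For the climb from reactant to transition state, the calculation gives a barrier in electronic energy with zero-point energy above the reactant at its lowest located minimum at ωB97M-V/def2-TZVP//B3LYP-D3(BJ)/def2-SVP in the gas phase that comes to 24.2 kcal/mol. The blind forecast of 31.0 kcal/mol for the barrier in electronic energy with zero-point energy above the reactant at its lowest located minimum at ωB97M-V/def2-TZVP//B3LYP-D3(BJ)/def2-SVP in the gas phase was 6.8 kcal/mol too high. For the step as a whole, the optimised structures yield a reaction energy of -11.3 kcal/mol in electronic energy with zero-point energy between the separate, relaxed molecules of the two sides at ωB97M-V/def2-TZVP//B3LYP-D3(BJ)/def2-SVP in the gas phase.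

Next, take the forming bond. The optimised transition state has N8-C1 measuring 1.94 Å at the transition state. The forecast of 1.90 Å for N8-C1 was 0.04 Å too short, which counts as a hit. In the product the same bond comes to N8-C1 measuring 1.43 Å at the product end of the path. Now the breaking bond. The reactant has O7-C1 measuring 1.40 Å at the reactant end of the path, and the transition state has O7-C1 measuring 1.83 Å at the transition state. The forecast of 1.75 Å for O7-C1 was 0.08 Å too short, which counts as a hit.

What motion carries the atoms across? The transition state has a single imaginary frequency of 347i cm-1. Of the stretching of the two forming and breaking bonds in the imaginary mode, N8-C1 makes up 35%, and of the stretching of the two forming and breaking bonds in the imaginary mode, O7-C1 makes up 65%.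

Where does the electron density go? Bond orders are Wiberg bond orders in the IAO basis and charges are IAO charges, at B3LYP-D3(BJ)/def2-SVP. On the departing oxygen, the comparison is a charge of -0.31 e on O7 at the reactant end of the path and a charge of -0.42 e on O7 at the transition state. On the incoming nitrogen, it is a charge of -0.31 e on N8 at the reactant end of the path and a charge of -0.28 e on N8 at the transition state. The acyl carbon shows a charge of 0.53 e on C1 at the reactant end of the path and a charge of 0.50 e on C1 at the transition state.

What remains is the look of the transition state, so take the bond orders. The forming and breaking bonds show N8-C1 with a bond order of 0.39 and O7-C1 with a bond order of 0.42. The two bonds to C3 carry C3-O7 with a bond order of 1.38 and C3-N8 with a bond order of 1.51. N8-C1 has covered 37% of the way to its product bond order, and O7-C1 has covered 56% of the way to its product bond order. The two forming and breaking bonds have made 46% of their change in bond order on average, and the calculation adds a synchronicity of 0.80 at the transition state. The blind forecast that the transition state would be central holds: the transition state is central.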